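`C/C(N)=C\N[CH:4](C)[OH:8]`

Groups on the reacting atoms, as drawn: C4 carries a methyl group, H4, the hydroxyl oxygen O8 and a nitrogen, and O8 carries H8, all in `C/C(N)=C\N[CH:4](C)[OH:8]>>C/C(N)=C\N[C:4](C)=[O:8].[H][H]`. The class of this step gathers steps that start from one molecule, drawn from two public data sets and recomputed alike, in each of which, as here, a hydrogen-hydrogen bond forms, a carbon-hydrogen bond breaks, a hydrogen-oxygen bond breaks and a carbon-oxygen single bond becomes a double bond. Of a structure only the changing bonds, and which of them have an atom in common, decide on membership; 9 non-hydrogen atoms is the largest member's size. The reactant is a single open-chain molecule, a hemiaminal. That nitrogen bears one hydrogen and links C4 to a carbon-carbon double bond. The alkene carbon next to the nitrogen bears one hydrogen, and the other alkene carbon carries a methyl group and an amino group. Neither side of the reaction has a formal charge. C4 and O8 are bonded to each other, so H4 and H8 sit on neighbouring atoms, H4 on carbon and H8 on oxygen. Now the changes: C4-H4 breaks, O8-H8 breaks and H8-H4 forms. C4-O8 rises to a double bond. At the saddle point the reacting atoms C4, H4, H8 and O8 form a ring of four atoms. One molecule gives two products: dihydrogen, and an amide in which C4 has lost its hydrogen and O8 is now a carbonyl oxygen. The geometries come from B3LYP-D3(BJ)/def2-SVP; the barriers, electronic energies in the gas phase, count from the minimum at the reactant end of the path. This step's barrier reads 64.2 kcal/mol at B3LYP-D3(BJ)/def2-SVP and 68.9 kcal/mol at ωB97M-V/def2-TZVP, a move by +4.7 kcal/mol. Over 106 steps of the class, computed alike, that change has a median of +2.6 kcal/mol; its middle eight tenths run from +1.9 kcal/mol to +5.4 kcal/mol: this step lies inside that span. Here the allowance outweighs the class's median move, +2.6 kcal/mol; the barrier at ωB97M-V/def2-TZVP of a next step computed alike is estimated by its barrier at B3LYP-D3(BJ)/def2-SVP with the class's median added, give or take 2.8 kcal/mol: of the steps counted, eight of ten or more bear that out. Taken as it is, this step's barrier at B3LYP-D3(BJ)/def2-SVP misses the one at ωB97M-V/def2-TZVP by 4.7 kcal/mol; the sum with the median, 66.8 kcal/mol, is 2.1 kcal/mol off, within the allowance. This step is one of the 106 steps counted.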